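On seeing `s1c(N)nc(c1)/C(C(=O)N[C@H]1CN2CC(C(F)(F)F)=C(N2C1=O)[C@]([NH+:10]1CCCC1)([O-:4])OCC(F)(F)F)=N/OC.c1ccc[nH:6][c:1]1=[O:2]>>FC(F)(C1CN2C[C@H](NC(=O)/C(c3nc(sc3)N)=N\OC)C(N2C=1[C@](OCC(F)(F)F)([N:10]1CCCC1)[OH:4])=O)F.c1c[c:1]([n:6]cc1)[OH:2]`, the forecaster thought that the pyridone should span two sites on one carbon of the substrate. In kind, the step is a proton relay via 2-pyridone that turns a zwitterionic tetrahedral adduct into the neutral one.

As drawn, the substrate bears O4 with a formal negative charge and N10 with a formal positive charge. Both atoms are bonded to one carbon, which also carries the trifluoroethoxy group. N10 lies in a pyrrolidine ring and carries H10. In the pyridone, H6 sits on N6 and O2 is bonded to C1. Two bonds form, O4-H6 and H10-O2, and two break, N10-H10 and N6-H6. In the products, O4 carries the former H6 and O2 carries the former H10, while N10 has no formal charge and N6 bears no hydrogen.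

The forecaster judged that a separated charge pair would be very unfavourable in the gas phase. It reasoned that the alkoxide at O4 would be a strong base and that the trifluoroethoxy group and the electron-poor ring would temper it only modestly. The forecaster argued that H10 would be unusually acidic, with its nitrogen on a carbon carrying two oxygens. The forecaster inferred that both transfers would be driven. Only proton motion within a preorganised array should be needed. The forecaster thought that zero-point effects on the moving protons could lower the free energy barrier further. It assumed that tightening the ring would cost a modest amount. For the transition state, the forecaster reasoned that the alkoxide would pull H6 strongly. H6 should be roughly shared between N6 and O4, possibly a little past the midpoint, with N6-H6 stretched and O4-H6 forming. The forecaster argued that the developing charge on the pyridone would allow O2 to take H10.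

Both energies and geometries are those of OrbMol v2 (a neural network potential). Values are gas-phase free energy (1 atm, 298 K, low modes treated after Grimme), measured from the starting minimum; at the reactant end the molecules form one complex. This step has a 1.6 kcal/mol barrier. The blind guess of 3.0 kcal/mol for the barrier turned out 1.4 kcal/mol too high. Next comes a reaction energy of -2.0 kcal/mol, from the first minimum to the last, with the products still together as one complex. The start is one located arrangement of the partners, in one conformer, which need not be the lowest.

For the proton H10 the calculation finds N10-H10 of length 1.05 Å at the start of the path and an N10-H10 distance of 1.14 Å at the transition state. At O2 stand an H10-O2 distance of 1.41 Å in the transition structure and an H10-O2 distance of 1.00 Å at the end of the path. GFN2-xTB provided the Wiberg bond orders. The two bonds to H10 have a bond order of 0.61 for N10-H10 at the saddle and a bond order of 0.26 for H10-O2. The pyridone's O2-C1 comes with a bond order of 1.37 for O2-C1.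

The pyridone's proton H6 shows N6-H6 measuring 1.05 Å at the path's reactant end and an N6-H6 distance of 1.36 Å in the transition structure. The guess of 1.28 Å for N6-H6 lay 0.08 Å too short. N10-H10 at the saddle, 1.14 Å, is shorter than N6-H6, 1.36 Å. The two bonds to H6 have a bond order of 0.35 for N6-H6 at the transition state and a bond order of 0.51 for O4-H6. For O4 the calculation gives O4-H6 at 1.00 Å at the product end of the path. O4-H6 at the saddle point, 1.14 Å, is shorter than H10-O2, 1.41 Å. The blind guess of 1.22 Å for O4-H6 at the saddle point ended up 0.08 Å too long. The potential was built to copy ωB97M-V in def2-TZVPD. The energy of the saddle point was lowered by three tenths of a kcal/mol, a shift fitted to DFT on similar steps.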